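`O=c1o[cH:1][cH:2][c:3](-c2ccccc2)[cH:4]1.FC(F)(F)[C:7]#[CH:6]>>O=C1O[C@@H:1]2[CH:2]=[C:3](c3ccccc3)[C@H:4]1[C:7](C(F)(F)F)=[CH:6]2`

`O=c1o[cH:1][cH:2][c:3](-c2ccccc2)[cH:4]1.OC[C:7]#[CH:6]>>O=C1O[C@H:1]2[CH:2]=[C:3](c3ccccc3)[C@@H:4]1[C:7](CO)=[CH:6]2`

The pair shown is made of two reactions of a single class: each time, from left to right as drawn, a Diels-Alder reaction of a 2-pyrone with an alkyne.

Both the trifluoromethyl member and the hydroxymethyl member start from the same left-hand molecule, the pyrone with a phenyl group on C3, and in both its partner is an alkyne that carries a hydrogen on C6. What I look for across the arrow is the new connections. On the right-hand side of each reaction, C4-C7 and C1-C6 are new bonds, so the two molecules of the left-hand side have become one bridged molecule. No bond breaks. The drawn bonds change as well: C3-C2 rises to a double bond, C4-C3 drops to a single bond, C2-C1 drops to a single bond, and the triple bond C7-C6 becomes a double bond. The carbonyl carbon and the ring oxygen now form a bridge between C4 and C1.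

The one group that differs stands on C7. In the trifluoromethyl member it is a trifluoromethyl group, and in the hydroxymethyl member it is a hydroxymethyl group. On the left-hand side this group sits directly on an alkyne carbon, an atom whose bonds change. On the right-hand side it is still on C7, now an alkene carbon bonded to C4 and double-bonded to C6, which places the group on one end of the new bond C4-C7.

Right-hand side less left-hand side, taken between the separate, relaxed molecules of the two sides: that is either member's reaction energy; the four reaction energies are electronic energies, computed for the gas phase; lower means more negative or less positive, and a lower member is named only where the two differ by more than 1.0 kcal/mol; the structures of reactants and products were optimised once, at B3LYP-D3(BJ)/def2-SVP, and both levels use them.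

Taken at M06-2X/def2-TZVP, the reaction energy is -41.8 kcal/mol in the trifluoromethyl member's case and -37.7 kcal/mol in the hydroxymethyl member's, so that the trifluoromethyl member lies 4.1 kcal/mol lower.

The trifluoromethyl member's reaction energy at ωB97M-V/def2-TZVP amounts to -46.4 kcal/mol, the hydroxymethyl member's to -42.6 kcal/mol: a difference of 3.8 kcal/mol, and the trifluoromethyl member lies lower.

Subtracting the trifluoromethyl member's reaction energy from the hydroxymethyl member's gives the energy of a formal exchange: the hydroxymethyl member's reaction forwards, the trifluoromethyl member's backwards.

On going from M06-2X/def2-TZVP to ωB97M-V/def2-TZVP the reaction energy of the trifluoromethyl member shifts by -4.6 kcal/mol, the one of the hydroxymethyl member by -4.9 kcal/mol; with its sign, the difference is +4.1 kcal/mol before and +3.8 kcal/mol after the change, 0.3 kcal/mol apart.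

For this class the count runs over 550 pairs, which draw on 320 reactions: the median sizes are 4.8 kcal/mol for the shift of a reaction energy and 0.5 kcal/mol for the change of a difference; in eight pairs out of ten the change stays at 0.8 kcal/mol or less; a lower member is named at M06-2X/def2-TZVP in 435 pairs; at ωB97M-V/def2-TZVP that member stays lower in 402, gives way in none, and the call is too close in 33; this pair is one of the pairs counted for the class.

On a further pair from this class, the difference at M06-2X/def2-TZVP serves as the estimate at ωB97M-V/def2-TZVP, to within 0.8 kcal/mol eight times out of ten; of the 435 ranked pairs the ranking survives in 402; for a single reaction energy the median shift is 4.8 kcal/mol: at least twice a difference's 0.5 kcal/mol; agreement between the two settings is counted; the accuracy of either level is a separate matter.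

The rule, applied to this pair, misses by 0.3 kcal/mol, within the 0.8 kcal/mol allowed; and the trifluoromethyl member keeps the lower reaction energy from M06-2X/def2-TZVP to ωB97M-V/def2-TZVP.

How often such an estimate holds was counted on some computed cases of the class; for further cases it may hold less often.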